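How far along its path does the saddle point of this step lie, and where does the step stand among the steps of its class?

At the reactant end of the path, before any bond has started to change, stands the left side of this reaction: `CC(C)(C)[C:1]1=[CH:9][C@H:3]2[C:4](C)=[CH:5][C@@H:8]1[C:10](=O)[O:11]2>>CC(C)(C)[c:1]1[cH:8][cH:5][c:4](C)[cH:3][cH:9]1.O=[C:10]=[O:11]`. As drawn, from left to right, this step is a retro-Diels-Alder loss of carbon dioxide from the bicyclic adduct of a 2-pyrone and an alkyne.

The reactant holds a six-membered carbon ring, and a lactone bridge of two atoms spans that ring. Going round the ring, C1 is joined to C9, C9 to C3, C3 to C4, C4 to C5, C5 to C8, and C8 back to C1. Two of these ring bonds are drawn double, C1-C9 and C5-C4. C3 and C8 are the bridgeheads, and each carries one hydrogen. The bridge runs from C8 to the carbonyl carbon C10, from C10 to the ester oxygen O11, and from O11 to C3.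

The substituents stand on the ring next to the bridgeheads. C1 bears a tert-butyl group and is bonded to C8, the bridgehead that holds the carbonyl carbon. C4 bears a methyl group and is bonded to C3, the bridgehead that holds the ester oxygen. C9 and C5 each carry one hydrogen.

Two bonds break in this step, C8-C10 and C3-O11, and none forms as drawn. Both join a bridgehead to the bridge, so their loss sets the bridge free as carbon dioxide, with C10 holding both oxygens. O11-C10 rises to a double bond, and the carbonyl oxygen stays on C10.

The six ring carbons remain joined in the same order and become a benzene ring. C8-C5, C8-C1, C4-C3 and C3-C9, drawn single in the reactant, gain double-bond character. C1-C9 and C5-C4 end as bonds of the benzene ring as well. No hydrogen moves: C3, C5, C8 and C9 each keep theirs and appear as the four ring positions with hydrogen in the product. The tert-butyl group stays on C1 and the methyl group stays on C4, and these two carbons stand opposite each other in the benzene ring.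

A bond's progress is the share made of its change in Wiberg bond order from end to end of the path; the energies, electronic, in the gas phase, at B3LYP-D3(BJ)/def2-SVP, count from the minimum at the reactant end of the path. 14.7 kcal/mol up to the saddle point, -47.5 kcal/mol from end to end of the path. At the saddle point C8-C10 measures 1.72 Å (bond order 0.68) and C3-O11 measures 1.96 Å (bond order 0.43). There the two breaking bonds have come 39% of their way on the mean; in its class, 372 steps computed alike, the median is 39% and eight of ten lie between 36% and 41%: this step lies inside that span. Halved at the median of their reaction energies, -53.4 kcal/mol, these steps show a median of 39% at the saddle points of the more downhill half and of 39% in the other half: within a point of each other: in this class the two halves do not part; this step is of the less downhill half. Three classes computed alike, in the order of their median reaction energies, each with that median and with the median of how far the bonds have come at its saddle points: this step's own class, 372 steps: -53.4 kcal/mol, 39%; 176 steps of the kind a 6 pi electrocyclic ring closure: -22.7 kcal/mol, 40%; 495 steps of the kind a cheletropic loss of sulfur dioxide from a 3-sulfolene to a diene: +1.0 kcal/mol, 54%. Over the steps of this step's class the bond in C8-C10's place is the further along at the saddle point in 0 of every 100, the one in C3-O11's place in 83; in 17 the two are level or no call can be made; in this step C3-O11 is the further along. On a next step of this step's class allow for 3 points to either side of the class's median: eight of ten or more of its steps lie within that. At the more reliable ωB97M-V/def2-TZVP the median reaction energy for the cheletropic loss of sulfur dioxide from a 3-sulfolene to a diene would be about +14 kcal/mol in place of +1.0 kcal/mol.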